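The step is drawn as `[C@@H:1]1(COCC1)Oc1c2c(n[nH]c2cc(c1)-c1nc(ncc1)N)N.[O:5][N:7]1C(c2ccccc2C1=O)=O>>c1(cc(-c2nc(ncc2)N)cc2[nH]nc(N)c21)O[C:1]1COCC1.C1(c2c(cccc2)C(=O)[N:7]1[OH:5])=O`. In the substrate, C1 belongs to a five-membered ring that holds one ring oxygen. C1 bears H1 and an oxygen that links it to an indazole ring system, which carries an amino group and an aminopyrimidine. In the phthalimide oxyl, O5 is bound to N7 of the imide ring and to nothing else. In the products C1 has lost H1, and O5 carries it as the hydroxyl of the hydroxy imide: C1-H1 breaks and H1-O5 forms. Read left to right, the step is a hydrogen atom transfer to the phthalimide N-oxyl radical.

The forecaster was given the drawings, the changing bonds, the method and the questions, but no number. The forecaster reasoned that the electrophilic oxygen radical would remove H1 from C1. It expected the aryloxy oxygen to donate a lone pair into the developing radical centre and into a polar, electron-poor transition state. The forecaster thought that this lone pair would be partly committed to the indazole ring, and it judged the activation to be somewhat weaker than in a simple dialkyl ether. The forecaster argued that attraction between the two partners would add to the height of the barrier. It guessed one figure for that height. For the transition state it expected a modestly late structure, with the hydrogen somewhat closer to the oxygen than a symmetric position would imply. The forecaster pictured a nearly linear transfer, and it guessed a length for each of C1-H1 and H1-O5.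

The calculation can now speak to these questions. Values are gas-phase electronic energy, counted from the partners' complex. A neural network potential named OrbMol v2 provided the geometries and energies. The potential approximates ωB97M-V with def2-TZVPD. A small network taught on like steps at the potential's target DFT level corrected each electronic energy.

The step as a whole carries an energy of reaction of 17.9 kcal/mol between the path's two minima, where the products stay together as one complex. How high is the step? It has a barrier of 27.8 kcal/mol. The blind forecast of 15.0 kcal/mol for the barrier lies 12.8 kcal/mol under the calculated value. Just one starting arrangement and conformer of the partners was followed.

The geometries come next, beginning on the imide side, where the structures have N7-O5 of length 1.25 Å at the path's reactant end, N7-O5 measuring 1.33 Å in the transition structure and N7-O5 measuring 1.36 Å at the path's product end. At the carbon, the substrate has C1-H1 of length 1.09 Å at the reactant end of the path. The saddle point has C1-H1 of length 1.34 Å. The guess of 1.31 Å for C1-H1 is 0.03 Å shorter than the calculated value.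

On the oxygen side, the hydroxy imide among the products has H1-O5 measuring 0.98 Å in the path's last minimum. The optimised saddle point shows an H1-O5 length of 1.21 Å. The guess of 1.21 Å for H1-O5 is exactly the calculated value. The electronic energies include no zero-point energy, and a hydrogen moves in this step. A hydrogen bond that is not drawn joins a hydrogen on nitrogen that stays on its atom to a carbonyl oxygen (two bonds from N7) at the transition state and at the end.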